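Let us read this one from the structures alone, so look at the reaction as drawn: `CC(=O)c1ccc([C:1](=[O:5])[CH:4]=[C:8]=[O:9])cc1.CO[C:6]#[CH:10]>>CO[c:6]1[c:8](=[O:9])[cH:4][c:1](-c2ccc(C(C)=O)cc2)[o:5][cH:10]1`. What has to be made? Two new bonds: O5-C10 forms and C8-C6 forms. And what has to be broken? Nothing outright: every atom that is bonded on the left stays bonded on the right. Four drawn bonds change their order instead. C1-C4 rises to a double bond, O5-C1 drops to a single bond, C4-C8 drops to a single bond, and C10-C6 drops from a triple to a double bond.

The step drawn here, read from left to right, is a [4+2] cycloaddition of an alpha-oxoketene with an alkyne to a 4H-pyran-4-one.

Now, what are the molecules? On the left stands the oxoketene `CC(=O)c1ccc([C:1](=[O:5])[CH:4]=[C:8]=[O:9])cc1`. Its reacting stretch is four atoms long: O5, C1, C4, C8. O5 is the carbonyl oxygen on C1, C4 carries one hydrogen, and C8 is the ketene carbon, double-bonded to C4 and to O9. Beside it stands the alkyne `[CH:10]#[C:6]OC`, with two carbons, C6 and C10, joined by a triple bond. C6 bears a methoxy group and C10 bears one hydrogen.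

What else sits on the reacting atoms? C1 carries a benzene ring, and that ring has an acetyl group in the position para to C1. The carbonyl of this acetyl group has no label, and none of the bonds on our list touches it.

Which end of the alkyne goes where? Read the labels. C10, the carbon with the hydrogen, ends up on O5. C6, the carbon with the methoxy group, ends up on C8.

Now walk round the product `CO[c:6]1[cH:10][o:5][c:1](-c2ccc(C(C)=O)cc2)[cH:4][c:8]1=[O:9]`. Start at O5 and you meet C1, C4, C8, C6 and C10, and then O5 again: a ring of six atoms. C8 keeps O9 as a carbonyl group, and its ring neighbours are C4 with its hydrogen and C6 with its methoxy group. C1 keeps the benzene ring with its acetyl group. C10 keeps its hydrogen and stands between C6 and O5.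

How far a bond has come means the share that it has made of its change in Wiberg bond order between the path's two ends; energies are electronic, at B3LYP-D3(BJ)/def2-SVP, in the gas phase, counted from the complex of the two partners. 22.1 kcal/mol is the barrier, -62.1 kcal/mol the reaction energy. The saddle point has O5-C10 at 2.18 Å (bond order 0.20) and C8-C6 at 2.10 Å (bond order 0.31). There the two forming bonds have come 25% of their way on the mean; in its class, 102 steps computed alike, the median is 24% and eight of ten lie between 15% and 27%: this step lies inside that span. Cut in two at their median reaction energy, -58.8 kcal/mol, these steps part so: the more downhill half has its saddle points at a median of 21%, the other half at 26%: in this class the bonds have come less far at the saddle points of the more downhill steps; this step is of the more downhill half. From class to class: of the 116 classes computed alike, the third whose median reaction energies are the most downhill (-107.7 kcal/mol to -31.9 kcal/mol) has its classes' saddle points at a median of 27%, the middle third 40%, the third at the uphill end (-6.0 kcal/mol to +37.8 kcal/mol) 51%; this step's class, at -58.8 kcal/mol, is of the first third; for related steps textbooks know this direction, the more downhill the earlier the saddle point, as the Hammond postulate. Of every 100 steps of this step's class 0 have the bond in O5-C10's place further along at the saddle point, 81 the one in C8-C6's place, and in 19 the two are level or no call can be made; for this step no call can be made. In this step's class the bonds have come within 9 points of the class's median in eight of ten or more of the steps: so much to allow for on a next step of the class; less far the more downhill that next step is.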